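Question: for the exo cycloaddition of `[CH2-]/[N+](C)=C\C#N` to `C=CCC#N`, which numbers can all be quoted as the barrier of the one saddle point?

Answer. Begin with the structures as drawn. In `C/[N+:6]([CH2-:7])=[CH:5]/C#N` the positively charged N6 carries a methyl group and stands between C7, an unsubstituted methylene end with the negative formal charge, and C5, which bears a cyano group. In `N#CC[CH:1]=[CH2:9]` the double bond runs from the methylene end C9 to C1, and C1 carries a cyanomethyl group. C5-C1 forms and C7-C9 forms in the same step. The outcome is `C[N:6]1[CH2:7][CH2:9][C@H:1](CC#N)[C@@H:5]1C#N`, a five-membered ring in which the two substituted carbons are neighbours, and C1-C9 drops to a single bond, as does C5-N6.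

How high is the saddle point, and from where is the height counted? A convention comes before any number: what follows is electronic energy at ωB97M-V/def2-TZVP on geometries from B3LYP-D3(BJ)/def2-SVP in the gas phase wherever nothing else is named, with each barrier counted from the separated molecules. Under this convention the calculation finds a barrier in electronic energy above the separated molecules at ωB97M-V/def2-TZVP//B3LYP-D3(BJ)/def2-SVP in the gas phase that comes to 1.1 kcal/mol.

Now the quantity that is quoted changes, one kind after another. With vibrations included at their ground level, the result is a barrier in electronic energy with zero-point energy above the separated molecules at ωB97M-V/def2-TZVP//B3LYP-D3(BJ)/def2-SVP in the gas phase that comes to 2.9 kcal/mol. The enthalpy of activation is the difference in heat content between the transition state and the starting point, thermal energy at the chosen temperature included. For this saddle point it appears as a barrier in enthalpy above the separated molecules at ωB97M-V/def2-TZVP//B3LYP-D3(BJ)/def2-SVP in the gas phase that comes to 2.0 kcal/mol. What does the free energy do to the count? On the geometry level itself, going from electronic energy to free energy (harmonic, 1 atm) at B3LYP-D3(BJ)/def2-SVP in the gas phase raises the barrier, counted from the separated molecules, by 15.3 kcal/mol. The refined energies lead to a barrier in free energy (harmonic, 1 atm) above the separated molecules at ωB97M-V/def2-TZVP//B3LYP-D3(BJ)/def2-SVP in the gas phase that comes to 16.4 kcal/mol. Treating the low modes differently yields a barrier in free energy (low modes after Grimme, 1 atm) above the separated molecules at ωB97M-V/def2-TZVP//B3LYP-D3(BJ)/def2-SVP in the gas phase that comes to 16.6 kcal/mol. The standard state remains to be chosen, and the other choice corresponds to a barrier in free energy (harmonic, 1 M) above the separated molecules at ωB97M-V/def2-TZVP//B3LYP-D3(BJ)/def2-SVP in the gas phase that comes to 14.5 kcal/mol.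

Next comes the starting point of the count. From where else can the height be taken, and how far apart do the two zeros lie? In the optimisation, counted from the complex of the two partners the barrier in electronic energy at B3LYP-D3(BJ)/def2-SVP in the gas phase is 11.3 kcal/mol higher than counted from the separated molecules. One caution: in a basis of this size each partner borrows the other's basis functions once the two are close, which lowers the complex and the transition state by a few kcal/mol against the separated molecules (basis-set superposition). With the refined energies the same saddle point has a barrier in electronic energy above the complex of the two partners at ωB97M-V/def2-TZVP//B3LYP-D3(BJ)/def2-SVP in the gas phase that comes to 10.1 kcal/mol. From that zero the free energy is a barrier in free energy (harmonic, 1 M) above the complex of the two partners at ωB97M-V/def2-TZVP//B3LYP-D3(BJ)/def2-SVP in the gas phase that comes to 13.1 kcal/mol.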